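Start with the groups on the reacting carbons. The diene `[CH2:3]=[CH:9][C:2](=[CH2:1])C(F)(F)F` carries its trifluoromethyl group on C2, an inner carbon of the four-carbon chain, while its two ends, C1 and C3, are plain methylene groups. The alkene `[CH2:7]=[C:8](C)[N+](=O)[O-]` has a methyl group and a nitro group on one and the same carbon, C8, and its other end, C7, is again a methylene group.

The product `C[C@@:8]1([N+](=O)[O-])[CH2:7][CH2:3][CH:9]=[C:2](C(F)(F)F)[CH2:1]1` is a cyclohexene. To reach it, C3-C7 forms and C1-C8 forms. C3-C9, C2-C1 and C7-C8 each drop to a single bond, and C9-C2 rises to a double bond, which leaves the trifluoromethyl group on the ring's alkene. C8 ends up bearing four carbon or nitrogen neighbours and is the one stereocentre. At the transition state the reacting atoms form a ring of six atoms, and the approach treated is the exo one.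

How high is the climb to that saddle point? And what does one mean by a single figure for it, given that one saddle point can be quoted in several ways? A convention comes before any figure: energies are given in electronic energy at ωB97M-V/def2-TZVP//B3LYP-D3(BJ)/def2-SVP in the gas phase, unless something else is named, and a barrier is counted from the separated molecules. On that footing the computed result is a barrier of 16.0 kcal/mol in electronic energy above the separated molecules at ωB97M-V/def2-TZVP//B3LYP-D3(BJ)/def2-SVP in the gas phase.

What do other methods make of the very same geometries? Side by side, on the geometries optimised at B3LYP-D3(BJ)/def2-SVP, the saddle point's and those of the minima on both sides, the barrier in electronic energy above the separated molecules in the gas phase comes to 8.4 kcal/mol at B3LYP-D3(BJ)/def2-SVP, 12.7 kcal/mol at B3LYP-D3(BJ)/def2-TZVP, 10.2 kcal/mol at PBE0-D3(BJ)/def2-TZVP, 12.6 kcal/mol at ωB97X-D/def2-SVP and 16.0 kcal/mol at ωB97M-V/def2-TZVP. Each of these can also be read against the method that produced the structures. For the step to the bigger basis with the functional kept, in electronic energy in the gas phase, the change from B3LYP-D3(BJ)/def2-SVP to B3LYP-D3(BJ)/def2-TZVP//B3LYP-D3(BJ)/def2-SVP raises the barrier, counted from the separated molecules, by 4.4 kcal/mol. With a different hybrid functional, in electronic energy in the gas phase, the change from B3LYP-D3(BJ)/def2-SVP to PBE0-D3(BJ)/def2-TZVP//B3LYP-D3(BJ)/def2-SVP raises the barrier, counted from the separated molecules, by 1.8 kcal/mol. With the basis kept and the functional swapped, in electronic energy in the gas phase, the change from B3LYP-D3(BJ)/def2-SVP to ωB97X-D/def2-SVP//B3LYP-D3(BJ)/def2-SVP raises the barrier, counted from the separated molecules, by 4.2 kcal/mol.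

What happens once a solvent model surrounds the molecules? For the polar medium in its first description, going from the gas phase to a conductor-like polarizable continuum model of acetonitrile at B3LYP-D3(BJ)/def2-SVP, in electronic energy, moves the barrier, counted from the separated molecules, by 0.2 kcal/mol, which counts as about the same. In its second description, going from the gas phase to the SMD (solvation model based on density) continuum model of acetonitrile at B3LYP-D3(BJ)/def2-SVP, in electronic energy, moves the barrier, counted from the separated molecules, by 0.5 kcal/mol, which counts as about the same. Turning to the hydrocarbon medium, going from the gas phase to a conductor-like polarizable continuum model of toluene at B3LYP-D3(BJ)/def2-SVP, in electronic energy, moves the barrier, counted from the separated molecules, by 0.2 kcal/mol, which counts as about the same. Finally, going from the gas phase to the SMD (solvation model based on density) continuum model of toluene at B3LYP-D3(BJ)/def2-SVP, in electronic energy, moves the barrier, counted from the separated molecules, by 0.0 kcal/mol, which counts as about the same.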